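One bond forms and one bond breaks in `COC/[CH:3]=[CH:7]/[CH2:4][N:6]=[N+:5]=[N-:2]>>COC[C@H:3]([CH:7]=[CH2:4])[N:2]=[N+:5]=[N-:6]`. N2-C3 forms. N6-C4 breaks. As drawn, from left to right, this step is a [3,3]-sigmatropic shift of an allylic azide (Winstein rearrangement). The reactant `COC/[CH:3]=[CH:7]/[CH2:4][N:6]=[N+:5]=[N-:2]` is an open chain with no ring. An ether oxygen links a methyl group to a methylene carbon, and that methylene carbon is attached to C3, which thus bears the methoxymethyl group and one hydrogen. C3 is joined by a double bond to C7, which carries one hydrogen, and the methoxymethyl group and C4 are drawn trans across that double bond. C4 is a methylene carbon that carries the azide group through N6. Within the azide, N6 is double-bonded to the central N5, which bears the formal positive charge, and N5 is double-bonded to the outer nitrogen N2, which bears the formal negative charge. Read along the backbone, the six labelled atoms run C3, C7, C4, N6, N5, N2, and the two ends of this open chain are the atoms joined by the new bond. C7-C3 drops to a single bond and C4-C7 rises to a double bond. N5-N2 and N6-N5 are drawn double on both sides of the arrow. In the product `[CH2:4]=[CH:7][C@@H:3](COC)[N:2]=[N+:5]=[N-:6]`, C3 is a stereocentre, drawn with one configuration, that bears the azide group through N2 and a vinyl group made up of C7 and C4. C4 is now a methylene end with no nitrogen on it, and N6 is the outer nitrogen with the formal negative charge. Gas phase, electronic energies, barriers from the reactant at its lowest located minimum; the geometries come from B3LYP-D3(BJ)/def2-SVP. From B3LYP/def2-SVP to B3LYP-D3(BJ)/def2-SVP this step's barrier goes from 25.6 kcal/mol to 23.0 kcal/mol: by -2.6 kcal/mol. The 46 steps of its class computed alike show -2.7 kcal/mol in the median for that change, eight of ten between -2.9 kcal/mol and -2.3 kcal/mol: this step lies inside that span. For a next step of this class computed alike: add the class's median to the barrier at B3LYP/def2-SVP and allow for 0.4 kcal/mol: in eight of ten or more of these steps the sum lay that near the barrier at B3LYP-D3(BJ)/def2-SVP. This step's own sum, 22.9 kcal/mol, misses its barrier at B3LYP-D3(BJ)/def2-SVP by 0.1 kcal/mol: within the allowance; taken as it is, the barrier at B3LYP/def2-SVP misses that at B3LYP-D3(BJ)/def2-SVP by 2.6 kcal/mol; this step is one of the 46 steps counted.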